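Which bonds change when this selenium compound reacts, and how high is the barrier?

Start with the groups on the reacting atoms, as drawn in `COC[CH2:2][CH2:7][Se@@:8](C)=[O:1]>>COC[CH:2]=[CH2:7].C[Se:8][OH:1]`. The reactant `COC[CH2:2][CH2:7][Se@@:8](C)=[O:1]` has a selenium atom, Se8, with three neighbours: a methyl group, the oxygen O1 on a double bond, and the methylene carbon C7. Se8 is drawn as a stereocentre. C7 bears two hydrogens and is joined to C2, the neighbouring methylene carbon of the chain. C2 bears two hydrogens as well, and H2 is one of them. Its remaining bond goes to a further methylene carbon, and that carbon carries the methoxy group. The reacting atoms are O1, Se8, C7, C2 and H2, and the methoxy oxygen stands two bonds away from C2.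

As drawn, from left to right, this step is a selenoxide syn elimination.

Now take the bonds one at a time. H2-O1 forms, and it is the one new bond between atoms that were unconnected in the reactant. H2-C2 breaks. C7-Se8 breaks, and this cuts the selenium atom away from the carbon chain. C2-C7 rises to a double bond. Se8-O1 drops to a single bond. The methyl group on Se8 and the methoxy group stay as drawn. At the saddle point of this step, the reacting atoms form a ring of five atoms: H2, O1, Se8, C7 and C2. The products are the alkene `[CH2:7]=[CH:2]COC`, where C2 now bears one hydrogen and C7 two, and `C[Se:8][OH:1]`, where Se8 keeps its methyl group and O1 is a hydroxyl oxygen.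

Gas phase, electronic energies, barriers from the reactant at its lowest located minimum; the geometries come from B3LYP-D3(BJ)/def2-SVP. Between B3LYP-D3(BJ)/def2-SVP and ωB97M-V/def2-TZVP this step's barrier moves by +6.3 kcal/mol: from 20.7 kcal/mol to 27.0 kcal/mol. That move has a median of +7.7 kcal/mol in its class (62 steps computed alike) and runs from +6.2 kcal/mol to +9.2 kcal/mol in eight of ten: this step lies inside that span. The barrier at B3LYP-D3(BJ)/def2-SVP with the class's median added came within 1.5 kcal/mol of the barrier at ωB97M-V/def2-TZVP in eight of ten or more of these steps: allow for as much on a next step of the class. For this step the sum is 28.4 kcal/mol and the barrier at ωB97M-V/def2-TZVP 27.0 kcal/mol: 1.4 kcal/mol apart, within the allowance; without the median added the miss is 6.3 kcal/mol; this step is one of the 62 steps counted.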